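`[Rh+2:6]<-1<-2<-3<-4([O:2]C(C(C)(C)C)=[O:4])(<-[cH]5[cH-]1[cH]2[cH]4[cH]35)<-[n:5]1c(ccc2c1sc([S@@+](CCCC)[O-])n2)-c1scc[cH:1]1`

My organic partner is a pyridine fused to a thiazole. I see a thiophene ring on the pyridine carbon beside N5, and a butyl sulfinyl group on the thiazole. This ligand is bound to Rh6 through N5.

`[Rh+2:6]<-1<-2<-3<-4([O:2]C(C(C)(C)C)=[O:4])(<-[cH]5[cH-]1[cH]2[cH]4[cH]35)<-[n:5]1c(ccc2c1sc([S@@+](CCCC)[O-])n2)-c1scc[cH:1]1>>[Rh+2:6]1<-2<-3<-4<-5(<-[n:5]6c7sc([S@+]([O-])CCCC)nc7ccc6-c6scc[c:1]61)(<-[cH]1[cH]2[cH-]3[cH]4[cH]15)<-[O:2]=C([OH:4])C(C)(C)C`

As drawn, the step is a metalation of an aromatic carbon by rhodium, with the proton passed to a bound carboxylate. At the start Rh6 holds cyclopentadienyl and pivalate. Behind the energies and structures stands a neural network potential named OrbMol v2.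

I go through the labels now. C1 is a thiophene carbon, the neighbour of the carbon that joins the thiophene to the pyridine. H1 is its hydrogen. O2 sits on the metal. O4 is the other oxygen of the same carboxylate. By the drawing, Rh6-C1 and H1-O4 form, and C1-H1 breaks. I read the end of the drawing. The pivalate has become pivalic acid, and it stays on Rh6 through O2. The organic partner now holds the metal by C1 as well as by N5, and a new ring runs through Rh6, N5 and C1.

The drawing leaves me some questions. Does C1 already sit near the metal at the start? How far has the hydrogen travelled at the saddle point? Does O2 keep its hold while the hydrogen moves? Does the hydrogen travel in a line between C1 and O4? How does the new ring look around Rh6?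

I take the start first. At the start C1 touches Rh6, although the drawing gives no bond. In the reactant form Rh6-C1 is 2.49 Å, at the transition state 2.19 Å, in the product form 2.02 Å. Now the breaking bond. In the reactant form C1-H1 is 1.08 Å, at the transition state 1.28 Å. The forming one comes next. H1-O4 goes from 1.37 Å in the transition structure to 0.98 Å in the product form. Then the carboxylate on the metal. Rh6-O2 reads 2.06 Å in the transition state, against 2.03 Å in the reactant form and 2.14 Å in the product form. The angle C1-H1-O4 is 168° at the transition state. Then the angles at Rh6. At the transition state the angle N5-Rh6-C1 is 77°, in the product form 78°, and the angle O2-Rh6-C1 measures 99° at the transition state.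

Now I turn to the energies. OrbMol v2 was fitted to ωB97M-V/def2-TZVPD, and a small network taught at this level on like steps corrected its electronic energies. The whole is a cation with one charge, treated without a counterion. The measure is gas-phase electronic energy, from the starting minimum. I face a climb of 4.8 kcal/mol to the saddle point. The barrier comes from one initial conformer. The end lies 14.9 kcal/mol below the start. The start is the form with one carboxylate arm free, and the cost of reaching it from the chelate is not counted. Electronic energies contain no zero-point energy, while a hydrogen moves in this step.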